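I start with the groups on the reacting atoms in `C[N-:3][N+:4]#[C:1]C(F)(F)F.C[C:8](c1c(F)c(F)c(F)c(F)c1F)=[O:6]>>C[N:3]1[N:4]=[C:1](C(F)(F)F)[O:6][C@:8]1(C)c1c(F)c(F)c(F)c(F)c1F`. The step drawn here, read from left to right, is a 1,3-dipolar cycloaddition of a nitrile imine to a carbonyl group. The left-hand molecule is a short chain of three reacting atoms. N3 carries a methyl group and the formal negative charge. N4, in the middle, carries the formal positive charge, with a single bond to N3 and a triple bond to C1. C1, at the far end, carries a trifluoromethyl group. The right-hand molecule is a ketone with O6 as its carbonyl oxygen. Its carbonyl carbon, C8, carries a methyl group and a pentafluorophenyl group, an aryl ring with a fluorine on each of its five free positions. Two bonds form. C1-O6 forms between the carbon bearing the trifluoromethyl group and the ketone oxygen. N3-C8 forms between the methyl-bearing nitrogen and the ketone carbon. O6-C8 drops to a single bond, and the triple bond C1-N4 is drawn as a double bond in the product. The product is a five-membered ring made of N3, N4, C1, O6 and C8, with no formal charge on either nitrogen. C8 ends up with four different groups on it: N3, O6, the methyl group and the pentafluorophenyl group. The product is drawn with one configuration at that carbon. The barriers told here are electronic energies, all at B3LYP-D3(BJ)/def2-SVP; a barrier is counted from the separated molecules; nothing was optimised in a solvent model: the gas-phase geometries are kept, and the energy in such a model is computed on them as they are. From the gas phase to a conductor-like polarizable continuum model of toluene this step's barrier goes from 2.9 kcal/mol to 4.7 kcal/mol, a shift of +1.8 kcal/mol with the change of medium. With 60 steps of this class counted, a median shift of +1.6 kcal/mol is found, and a span of +0.9 kcal/mol to +2.1 kcal/mol for eight of ten; this step is one of the counted; it lies within that span. As for a further step of this class, the barrier in the gas phase plus 1.6 kcal/mol serves as the estimate of the one in the conductor-like model of toluene; the margin on that is 0.7 kcal/mol, the span's greatest distance from the median; the margin tells how well the one medium's barrier can stand in for the other's, nothing on the continuum model's accuracy. Carried out on this step, the rule gives 2.9 kcal/mol plus 1.6 kcal/mol, that is 4.5 kcal/mol; the calculation in the conductor-like model of toluene gives 4.7 kcal/mol, and that leaves 0.2 kcal/mol, inside the margin; with nothing added the gap would be 1.8 kcal/mol.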